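`C[CH:5]=[C:7]=O.CC(C)[C:2](C)=[C:4]=O`

A methyl group and one hydrogen sit on C5 of `C[CH:5]=[C:7]=O`, and its neighbour C7 carries nothing besides C5 and the oxygen. In `CC(C)[C:2](C)=[C:4]=O`, C2 carries a methyl group and an isopropyl group and has no hydrogen, and its neighbour C4 again carries nothing besides C2 and the oxygen. The central carbon of that isopropyl group bears two methyl groups and one hydrogen, and it stands next to C2, one atom away from the reacting centre. Each molecule is a ketene: a chain of carbon, carbon and oxygen joined by two double bonds. The whole step as drawn is `C[CH:5]=[C:7]=O.CC(C)[C:2](C)=[C:4]=O>>CC(C)[C@:2]1(C)[C:7](=O)[C@@H:5](C)[C:4]1=O`. The step drawn here, read from left to right, is a [2+2] cycloaddition of two ketenes to a cyclobutane-1,3-dione.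

Now go through the drawing atom by atom. Each ketene has a substituted end carbon, C5 in one and C2 in the other, and a carbonyl carbon, C7 in one and C4 in the other. Two new bonds are needed, and each joins the substituted end carbon of one ketene to the carbonyl carbon of the other. C5-C4 forms, linking the carbon with the methyl group and the hydrogen to the carbonyl carbon of the isopropyl-bearing ketene. C7-C2 forms, linking the remaining carbonyl carbon to the carbon with the methyl and isopropyl groups. The double bond C5-C7 drops to a single bond, and the double bond C2-C4 drops to a single bond. Each oxygen stays on its own carbon as a carbonyl oxygen.

Walking around the product `CC(C)[C@:2]1(C)[C:7](=O)[C@@H:5](C)[C:4]1=O` from C2 leads to C7, then C5, then C4, and back to C2, so a ring of four carbons closes. The two carbonyl carbons, C7 and C4, stand opposite each other in that ring, and C2 and C5 stand between them. C2 ends up with four carbon neighbours: its methyl group, its isopropyl group, C7 and C4. C5 keeps its hydrogen and its methyl group and gains C4 as a neighbour. The product as drawn has stereocentres at C2 and C5, and neither ketene has one.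

Energies are electronic, at B3LYP-D3(BJ)/def2-SVP in the gas phase, counted from the complex of the two partners; how far a bond has come means the share made of its change in Wiberg bond order between the path's two ends. The barrier comes to 23.2 kcal/mol, the reaction energy to -26.6 kcal/mol. The saddle point in numbers: C5-C4 1.64 Å (bond order 0.74) and C7-C2 2.69 Å (bond order 0.15). There the two forming bonds have come 47% of their way on the mean; in its class, 68 steps computed alike, the median is 39% and eight of ten lie between 29% and 47%: this step lies at the upper edge of that span. Up to a reaction energy of -27.8 kcal/mol, their median, these steps make up the more downhill half, with saddle points at a median of 33%; the other half at 43%: in this class the bonds have come less far at the saddle points of the more downhill steps; this step is of the less downhill half. Taken class by class, 87 classes computed alike: the classes' saddle points lie at a median of 27% in the third with the most downhill median reaction energies (-107.9 kcal/mol to -31.5 kcal/mol), 39% in the middle third, 51% in the third at the uphill end (-9.5 kcal/mol to +39.7 kcal/mol); this step's class, at -27.8 kcal/mol, belongs to the middle third; for related steps textbooks know this direction, the more downhill the earlier the saddle point, as the Hammond postulate. Of every 100 steps of this step's class 99 have the bond in C5-C4's place further along at the saddle point, 1 the one in C7-C2's place, and in 0 the two are level or no call can be made; in this step C5-C4 is the further along.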